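Look with me at what sits on the reacting atoms in this drawing: `[CH:5]#[N+:9][NH-:4].COB(OC)[C:7]#[CH:2]>>COB(OC)[c:7]1[cH:5][n:9][nH:4][cH:2]1`. The step drawn here, read from left to right, is a 1,3-dipolar cycloaddition of a nitrile imine to an alkyne. What do you find on the nitrile imine? C5 at one end carries one hydrogen and is triple-bonded to N9, which has a formal plus charge; N4 at the other end carries one hydrogen and a formal minus charge. And on the alkyne? C2 is the terminal carbon, with its one hydrogen, while C7 carries the boron atom, and the boron in turn bears two methoxy groups. Which atoms join up? The labels tell you: C5 bonds to C7 and N4 bonds to C2, so two bonds form, one carbon-carbon and one nitrogen-carbon. What is new in the product? It has a five-membered ring, with the boron group on C7, hydrogen on C5, C2 and N4, and none on N9. Neither nitrogen has a formal charge now, and neither triple bond of the reactants stands in the ring. The geometries come from B3LYP-D3(BJ)/def2-SVP; the barriers, electronic energies in the gas phase, count from the complex of the two partners. Between M06-2X/def2-TZVP and ωB97M-V/def2-TZVP this step's barrier moves by -1.3 kcal/mol: from 11.1 kcal/mol to 9.8 kcal/mol. The median move among 121 steps of its class computed alike is -1.3 kcal/mol; between -1.9 kcal/mol and -0.9 kcal/mol fall eight of ten moves: this step lies inside that span. The barrier at ωB97M-V/def2-TZVP of a next step computed alike is estimated by its barrier at M06-2X/def2-TZVP with the class's median added, give or take 0.6 kcal/mol: eight of ten or more of the counted steps lay inside. By themselves this step's two barriers differ by 1.3 kcal/mol; the sum comes to 9.8 kcal/mol with the median, 0.0 kcal/mol away: within the allowance. This step is one of the 121 steps counted.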